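`C=CC[N:9]=[N+:2]=[N-:5].C[C:3]#[C:6]Br`

An allyl group sits on N9 in the azide `C=CC[N:9]=[N+:2]=[N-:5]`: one methylene carbon joins N9 to the carbon-carbon double bond of that group. N9 is the only nitrogen of the chain that carries a substituent. N2, the central atom, bears the formal positive charge, and N5, the terminal atom, bears the formal negative charge. As drawn, N9 and N2 are joined by a double bond, and so are N2 and N5. The partner `C[C:3]#[C:6]Br` is an alkyne with a different group on each carbon of its triple bond: C3 carries a methyl group and C6 carries a bromine atom. Neither alkyne carbon bears a hydrogen atom.

The two molecules combine in `C=CC[N:9]=[N+:2]=[N-:5].C[C:3]#[C:6]Br>>C=CC[n:9]1[n:2][n:5][c:3](C)[c:6]1Br`. N9-C6 forms between the allyl-bearing nitrogen and the bromine-bearing carbon, and N5-C3 forms between the terminal nitrogen and the methyl-bearing carbon. These two new bonds link both ends of the nitrogen chain to the alkyne carbons, and no bond breaks as drawn. The product `C=CC[n:9]1[n:2][n:5][c:3](C)[c:6]1Br` is a triazole, a ring of five atoms with three neighbouring nitrogens, N9, N2 and N5, and two neighbouring carbons, C3 and C6. N9-N2 and N2-N5 are now bonds of this ring, and C6-C3, the triple bond of the alkyne, is a ring bond as well. The formal charges of the azide are gone from the drawn product. Each group stays on its original atom: the allyl group on N9, the bromine atom on C6, the methyl group on C3. In the ring, the bromine-bearing carbon therefore stands between the allyl-bearing nitrogen and the methyl-bearing carbon. The double bond of the allyl group is drawn unchanged at the end of its side chain.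

As drawn, this reaction is a 1,3-dipolar cycloaddition of an azide to an alkyne; a card of that class is counted over 56 such reactions that we have computed ourselves, each with a path that joins its two ends; all of them pair an azide with an internal alkyne or ethyne. A barrier counts from the separated molecules; all energies are electronic, at ωB97M-V/def2-TZVP//B3LYP-D3(BJ)/def2-SVP in the gas phase. Eight of ten barriers of the card lie between 15.1 kcal/mol and 21.6 kcal/mol; the median is 20.0 kcal/mol. As an estimate for a member left out, the median of the others has a mean absolute error of 2.0 kcal/mol; for 75% of the members it lies within two kcal/mol. For this reaction the estimate, the median of the other members, is 19.9 kcal/mol. Calculated, the barrier is 20.2 kcal/mol. That lies inside the span of the card's middle eight tenths. The estimate is 0.3 kcal/mol too low; this miss is smaller than the card's mean error, 2.0 kcal/mol. At the saddle point, for N9-C6 the card's middle eight tenths run from 2.15 Å to 2.30 Å, the card's estimate is 2.23 Å, the calculated length 2.18 Å; for N5-C3 the card's middle eight tenths run from 2.12 Å to 2.25 Å, the card's estimate is 2.16 Å, the calculated length 2.25 Å. As judged by how far its bonds have changed, the saddle point is early.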